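`Clc1cccc([N:8]=[N+:1]=[N-:5])c1.C/[CH:2]=[CH:9]/C=O`

The reacting atoms form a ring of five atoms: N8, N1 and N5 of the azide chain, and C9 and C2 of the carbon-carbon double bond. The reaction as drawn is `Clc1cccc([N:8]=[N+:1]=[N-:5])c1.C/[CH:2]=[CH:9]/C=O>>C[C@@H:2]1[N:5]=[N:1][N:8](c2cccc(Cl)c2)[C@H:9]1C=O`. As drawn, from left to right, this step is a 1,3-dipolar cycloaddition of an azide to an alkene. The azide is a chain of three nitrogen atoms: N8 carries the aryl ring, N1 in the middle carries a formal positive charge, and N5 at the open end carries a formal negative charge. On the aryl ring the chlorine stands meta to N8. The alkene is drawn trans, with the methyl group on C2 and the aldehyde group on C9. Two bonds form, N8-C9 and N5-C2, and each ties one end of the nitrogen chain to one alkene carbon, so a ring closes. C9-C2 drops to a single bond and N8-N1 drops to a single bond, and the drawn product has a double bond between N5 and N1. The drawn ring has C2 bonded to N5 and C9 bonded to N8, so the aldehyde-bearing carbon and the aryl-bearing nitrogen are neighbours. C2 and C9 are stereocentres in the drawn product, and the formal charges of the azide are gone there.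

Two conventions apply to everything that comes next. What follows is electronic energy at B3LYP-D3(BJ)/def2-SVP in the gas phase, with each barrier counted from the complex of the two partners, wherever nothing else is named. By bond order is meant the Wiberg bond order in the IAO basis, by charge the IAO charge.

Where on the path does the transition state lie? The transition state is reached at 47% of the stretch of the path in which the bonds change. How high does it stand? The calculation gives a barrier of 20.9 kcal/mol in electronic energy above the complex of the two partners at B3LYP-D3(BJ)/def2-SVP in the gas phase. Beside it stands a barrier of 25.3 kcal/mol in electronic energy above the complex of the two partners at ωB97M-V/def2-TZVP//B3LYP-D3(BJ)/def2-SVP in the gas phase. How far have the two forming bonds come at that point? The two forming bonds have made 38% of their change in bond order at the transition state, on average: by that measure (under 40% early, over 60% late) it is early; where it lies on the way, in per cent of the stretch, is another measure. The transition state has the s-trans arrangement: the carbonyl group on C9 has its oxygen on the side of its bond to C9 away from the double bond C9-C2. The path has a single stage.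

On the two forming bonds N8-C9 and N5-C2, 51% into the stretch of the path in which the bonds change, the electronic energy at B3LYP-D3(BJ)/def2-SVP in the gas phase stands at 20.8 kcal/mol above the complex of the two partners; N8-C9 is 2.11 Å long (bond order 0.36), N5-C2 is 1.98 Å long (0.48). N8-C9 and N5-C2 are again the bonds to look at: 97% into that stretch the energy stands at -4.4 kcal/mol; N8-C9 is 1.62 Å long (bond order 0.87), N5-C2 is 1.52 Å long (0.94). The point at 97% of that stretch is not the path's end: its energy stands 10.8 kcal/mol above the minimum at the product end of the path. The step has a reaction energy that comes to -15.2 kcal/mol in electronic energy between the minima at the two ends of the path at B3LYP-D3(BJ)/def2-SVP in the gas phase.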